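`CC(=O)/[CH:5]=[N+:3](/C)[O-:2].C1[CH:6]=[CH:9]1>>CC(=O)[C@@H:5]1[N:3](C)[O:2][C@@H:9]2C[C@H:6]12`

`C/[N+:3]([O-:2])=[CH:5]/C1CC1.C1[CH:6]=[CH:9]1>>C[N:3]1[O:2][C@H:9]2C[C@H:6]2[C@H:5]1C1CC1`

Each of the two reactions drawn here, read from left to right, is a 1,3-dipolar cycloaddition of a nitrone to an alkene.

In the acetyl member and the cyclopropyl member alike, the alkene is cyclopropene, a three-membered ring with a double bond between C6 and C9 and a methylene group joining those two carbons. The nitrone has the same core in both: a methyl group on N3, a double bond from N3 to C5, and O2 on N3. As drawn, N3 carries the plus charge, O2 carries the minus charge, and C5 has one hydrogen. Two bonds form in each reaction: C5-C6 and O2-C9. C5-N3 drops to a single bond, and so does C6-C9. The drawn products carry no formal charges. The one group that is changed stands on C5, an atom that takes a new bond directly. The acetyl member has an acetyl group there, joined through its carbonyl carbon; the cyclopropyl member has a cyclopropyl group, a three-membered carbon ring joined through one ring carbon. Each product has a five-membered ring of O2, N3, C5, C6 and C9, fused along C6-C9 to the three-membered ring of the alkene, with the acetyl or cyclopropyl group on C5.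

Electronic energy and the level B3LYP-D3(BJ)/def2-SVP hold for every barrier here; the zero of both barriers is the separated molecules; which barrier is the lower is said only for gaps over 1.0 kcal/mol; each structure is the one optimised in the gas phase, and the solvent model is laid on it by a single point.

In the gas phase, the acetyl member has a barrier of 4.6 kcal/mol and the cyclopropyl member one of 3.4 kcal/mol, a gap of 1.2 kcal/mol with the cyclopropyl member as the lower.

The acetyl member comes to a barrier of 5.5 kcal/mol in a conductor-like polarizable continuum model of toluene, the cyclopropyl member to one of 4.8 kcal/mol, a gap of 0.7 kcal/mol: too close to call.

Between the gas phase and the conductor-like model of toluene the two barriers move by +0.9 kcal/mol (the acetyl member) and +1.4 kcal/mol (the cyclopropyl member); the gap, the cyclopropyl member's barrier less the acetyl member's, goes from -1.2 kcal/mol to -0.7 kcal/mol: a move of 0.5 kcal/mol.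

Among 161 counted pairs that 208 reactions of the class form, a gap moves by 0.2 kcal/mol in the median where a barrier moves by 1.5 kcal/mol (sizes alone), and by 0.5 kcal/mol or less in eight pairs of ten; of the 97 pairs whose gap is called in the gas phase, the order is kept in the conductor-like model of toluene by 87, turned round by none and too close to call for 10; the count holds this pair too.

Should a further pair of this class come up, the gap in the conductor-like model of toluene is usually found within 0.5 kcal/mol of the gap in the gas phase; a single barrier is another matter: its median move, 1.5 kcal/mol, is at least twice the gap's, 0.2 kcal/mol; these numbers leave aside how near the continuum model comes to the truth.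

For this pair the gap's move is 0.5 kcal/mol: within the 0.5 kcal/mol of eight in ten; the cyclopropyl member has the lower barrier in the gas phase; in the conductor-like model of toluene the two are too close to call.

How often such an estimate holds was counted on some computed cases of the class; for further cases it may hold less often.

The members are compared by their exo transition states, and the endo ones are left out.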